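How high a barrier stands between the two ends of this step: `C[C:3]#[N+:9][CH-:5][C:8](C1OCCO1)=[C:4](C)[CH3:7]>>C/[CH:3]=[N:9]/[CH:5]=[C:8](/C1OCCO1)[C:4](C)=[CH2:7]`?

The step drawn here, read from left to right, is a [1,6] shift of hydrogen from a methyl group, cis to the dipole on the far carbon of the vinyl group, to the nitrile carbon of a C-vinyl nitrile ylide, giving a 2-azatriene.

Let me read the drawing the way I read any scheme. On the left, C3 carries a methyl group and is triple-bonded to N9, which bears the formal plus charge. N9 is joined to C5, which bears the formal minus charge and one hydrogen. C5 is joined to C8, and C8 is double-bonded to C4. C4 holds two methyl groups, and one of them is C7, the carbon that gives up H7. One substituent on the chain is a five-membered ring with two oxygens. It stands on C8.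

One bond forms, H7-C3, and one breaks, H7-C7. Around them the skeleton reshuffles: C7-C4 rises to a double bond, C8-C5 rises to a double bond, C4-C8 drops to a single bond, and C3-N9 drops from a triple to a double bond. The formal charges are gone on the right. The hydrogen has to cross from C7 to C3, and the chain between those two carbons runs through C4, C8, C5 and N9.

That leaves three questions. How stretched are the two bonds to H7 at the saddle point? How far has each one come? How much charge does H7 carry on its way across?

At the ends of the path, the calculation has H7-C7 measuring 1.11 Å at the reactant end of the path and H7-C3 measuring 1.11 Å at the product end of the path. The saddle point, with a single imaginary frequency of 981i cm-1, has 1.46 Å for H7-C3 and 1.29 Å for H7-C7 at the transition state.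

For the progress of each bond, a word on terms: charges are IAO charges and bond orders are Wiberg bond orders in the IAO basis, at B3LYP-D3(BJ)/def2-SVP. H7-C3 has covered 40% of the way to its product bond order at the transition state, and H7-C7 has covered 41% of the way to its product bond order. H7-C7 and H7-C3 are about equally far along at the transition state.

And the carbon skeleton at that point? The optimised structure has a bond order of 1.25 for C7-C4 at the transition state and a bond order of 1.28 for C8-C5, alongside a bond order of 1.47 for C4-C8.

As for the travelling hydrogen, the calculation shows H7 with a charge of 0.13 e at the reactant end of the path and H7 with a charge of 0.12 e at the transition state.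

Where does the saddle point stand between the two ends? This is a central transition state, and the path has a single stage.

Now back to the opening question, which needs an energy. What follows is electronic energy at M06-2X/def2-TZVP on geometries from B3LYP-D3(BJ)/def2-SVP in the gas phase, with each barrier counted from the reactant at its lowest located minimum, wherever nothing else is named. Getting across takes a 14.0 kcal/mol barrier in electronic energy above the reactant at its lowest located minimum at M06-2X/def2-TZVP//B3LYP-D3(BJ)/def2-SVP in the gas phase.

Where does the step end? The right-hand side of the drawing comes with a reaction energy that comes to -26.2 kcal/mol in electronic energy between the reactant and the product, each at its lowest located minimum at M06-2X/def2-TZVP//B3LYP-D3(BJ)/def2-SVP in the gas phase.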